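The reactant `COC(=O)O[C:5]1=[CH:1][C@H:9](C)[N:2]=[N:3][CH2:4]1` is a ring of six atoms, and its substituents can be read directly off the drawing. Going round the ring one meets C5, C1, C9, N2, N3, C4 and then C5 again. C5 carries the oxygen of a carbonate group, whose far end is a methoxy group. C1 bears only a hydrogen and is joined to C5 by the ring's carbon-carbon double bond. C9 carries a methyl group and a hydrogen and is a stereocentre. C4 is a bare methylene. N2 and N3 carry no substituent and are joined to each other by a double bond. C9 is attached to C1 and C4 to C5, so each carbon bonded to a nitrogen sits next to one end of the carbon-carbon double bond. The methyl group therefore lies on one side of the ring, and the carbonate group lies on the other.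

The step as drawn is `COC(=O)O[C:5]1=[CH:1][C@H:9](C)[N:2]=[N:3][CH2:4]1>>COC(=O)O[C:5](/[CH:1]=[CH:9]/C)=[CH2:4].[N:2]#[N:3]`. The step drawn here, read from left to right, is a retro-Diels-Alder loss of dinitrogen from a 3,6-dihydropyridazine to a diene. In the drawing, C9-N2 and C4-N3 break. C9-C1 and C5-C4 rise to double bonds, C1-C5 drops to a single bond, and N3-N2 rises to a triple bond. The two nitrogens leave as `N#N`, and the six-membered ring is gone.

From the structures alone, a forecaster reasoned as follows. The forecaster reasoned that the expelled dinitrogen would make the step strongly downhill. It concluded that the barrier should stay well below what a ring of carbon alone would need. The forecaster expected an early transition state from that same driving force. It also thought the two breaking bonds would differ. The forecaster reasoned that partial radical or positive character at C9 would be stabilised by the methyl group and by the neighbouring double bond. It argued that the carbonate oxygen on C5 should delay the flow of electron density toward C4. The forecaster therefore expected C9-N2 to stretch ahead of C4-N3. The forecaster pictured both bonds breaking in a single concerted event. That event should pass through one saddle point with no intermediate.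

The path itself can now be followed from the reactant end. Barriers are counted from the minimum at the reactant end of the path; unless something else is named they are given in electronic energy, in the gas phase, at B3LYP-D3(BJ)/def2-SVP. Bond orders are Wiberg bond orders in the IAO basis. The things to watch are the two carbon-nitrogen bonds, each with its length and its order. The first stop lies on the climb, with that pair in view. At 26% of the stretch of the path in which the bonds change the electronic energy at B3LYP-D3(BJ)/def2-SVP in the gas phase is 9.0 kcal/mol above the minimum at the reactant end of the path, with C9-N2 at 1.84 Å (bond order 0.58), C4-N3 at 1.80 Å (0.63).

Where does the transition state lie? The transition state lies at 28% of the stretch of the path in which the bonds change. And how high does it stand? The calculation assigns this saddle point a 9.1 kcal/mol barrier in electronic energy above the minimum at the reactant end of the path at B3LYP-D3(BJ)/def2-SVP in the gas phase. Right beside it stands a 12.3 kcal/mol barrier in electronic energy above the minimum at the reactant end of the path at ωB97M-V/def2-TZVP//B3LYP-D3(BJ)/def2-SVP in the gas phase. The blind forecast of 24.0 kcal/mol for the barrier in electronic energy above the minimum at the reactant end of the path at B3LYP-D3(BJ)/def2-SVP in the gas phase came out 14.9 kcal/mol too high. Concerning the place of the saddle point, the blind forecast that the transition state would be early holds: judged by how far the bond changes have come, the transition state is early.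

Do the two carbon-nitrogen bonds go one after the other? The forecast that C9-N2 would change before C4-N3 along the path does not hold: along the path C9-N2 and C4-N3 change together. C9-N2 reaches half of its change at 34% of the stretch of the path in which the bonds change, and C4-N3 reaches half of its change at 36% of that stretch. C9-N2 and C4-N3 are about equally far along at the transition state. As for the overall form of the profile, the blind forecast that the path would run in one stage holds: the path has a single stage.

Beyond the saddle point, the same pair of bonds remains the thing to look at. At 51% of the stretch of the path in which the bonds change the electronic energy at B3LYP-D3(BJ)/def2-SVP in the gas phase is 0.5 kcal/mol above the minimum at the reactant end of the path, with C9-N2 at 2.09 Å (bond order 0.25), C4-N3 at 2.06 Å (0.27).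

The point at 51% of that stretch is not the path's end: its energy stands 32.6 kcal/mol above the minimum at the product end of the path. The whole step has a reaction energy in electronic energy between the minima at the two ends of the path at B3LYP-D3(BJ)/def2-SVP in the gas phase that comes to -32.1 kcal/mol.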